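A: Start with what the forecaster could see: the two structures, the bond that forms, the level, the medium and the questions asked. It saw no number of the calculation, so it had no energy, no length and no charge to lean on.

B: Then give me the structures.

A: The step is `COC(=O)c1cc(C)[n:2][c:9]([N:5]=[N+:1]=[N-:4])c1>>COC(=O)c1cc(C)[n:2]2[c:9](c1)[n:5][n:1][n:4]2`. The step drawn here, read from left to right, is an azide-tetrazole ring closure.

B: Take me through it, atom by atom.

A: The six-membered ring holds one nitrogen, N2. C9 sits next to N2 and carries the azide chain N5, N1, N4, with N5 on the ring and N4 at the free end. As drawn, N1 bears a plus charge and N4 a minus charge, and the product shows neither. The ester group stands on the ring carbon across from N2, and the methyl group stands on the other neighbour of N2.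

B: What has to change?

A: One bond forms, N2-N4, and none breaks. The drawn product carries a five-membered ring fused to the six-membered one. Besides N2-N4, the bonds to watch are C9-N5 and N1-N4.

B: How did the forecaster get from there to a barrier?

A: The forecaster reasoned that the lone pair of N2 would attack N4 as the azide chain bent. It expected the cost to come from bending the azide, from N2 becoming a bridgehead and from two nitrogen lone-pair regions coming into contact.

B: And the two groups on the ring?

A: The forecaster argued that the ester group would draw density from N2 and make the closure somewhat harder. It thought the methyl group would donate a little density to N2 and offset part of that. The forecaster concluded that the barrier should lie slightly above that of a bare azidopyridine.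

B: What about the shape of the transition state?

A: The forecaster pictured the new bond as partly formed and the azide as already bent. It judged that the transition state would sit roughly midway along the coordinate. It concluded that the transition state would be central, resembling neither the reactant nor the product.

B: Now the calculation. Where does the energy side begin?

A: Unless something else is named, barriers are counted from the minimum at the reactant end of the path and given in electronic energy, in the gas phase, at ωB97M-V/def2-TZVP//B3LYP-D3(BJ)/def2-SVP. The path has a single stage.

B: Where does that path end up?

A: The closure carries a reaction energy that comes to -6.5 kcal/mol between the minima at the two ends of the path, in electronic energy at ωB97M-V/def2-TZVP//B3LYP-D3(BJ)/def2-SVP in the gas phase.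

B: Does a continuum medium touch the climb?

A: Four continuum settings are on hand. Going from the gas phase to a conductor-like polarizable continuum model of acetonitrile at B3LYP-D3(BJ)/def2-SVP, in electronic energy, lowers the barrier, counted from the minimum at the reactant end of the path, by 1.1 kcal/mol. Going from the gas phase to the SMD (solvation model based on density) continuum model of acetonitrile at B3LYP-D3(BJ)/def2-SVP, in electronic energy, lowers the barrier, counted from the minimum at the reactant end of the path, by 1.9 kcal/mol. Going from the gas phase to a conductor-like polarizable continuum model of toluene at B3LYP-D3(BJ)/def2-SVP, in electronic energy, moves the barrier, counted from the minimum at the reactant end of the path, by 0.6 kcal/mol: the two values count as about the same. Going from the gas phase to the SMD (solvation model based on density) continuum model of toluene at B3LYP-D3(BJ)/def2-SVP, in electronic energy, lowers the barrier, counted from the minimum at the reactant end of the path, by 1.3 kcal/mol.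

B: And the barrier itself, across the methods?

A: Keeping the structures of the saddle point and of the minima on both sides as B3LYP-D3(BJ)/def2-SVP gave them, the barrier in electronic energy above the minimum at the reactant end of the path in the gas phase is 19.8 kcal/mol at B3LYP-D3(BJ)/def2-SVP, 18.0 kcal/mol at B3LYP/6-31G(d), 22.0 kcal/mol at M06-2X/6-311+G(d,p), 20.6 kcal/mol at M06-2X/6-31G(d) and 19.7 kcal/mol at ωB97M-V/def2-TZVP. The blind forecast of 22.0 kcal/mol for the barrier in electronic energy above the minimum at the reactant end of the path at ωB97M-V/def2-TZVP//B3LYP-D3(BJ)/def2-SVP in the gas phase proved 2.3 kcal/mol too high.

B: Now the new bond. How long is it at the saddle point?

A: Two distances frame it: an N2-N4 distance of 1.35 Å at the product end of the path and an N2-N4 distance of 2.00 Å at the transition state. The forecast of 2.02 Å for N2-N4 proved 0.02 Å too long, which counts as a hit.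

B: And the electrons at that point?

A: For this, bond orders are Wiberg bond orders in the IAO basis and charges are IAO charges, at B3LYP-D3(BJ)/def2-SVP. The transition state shows a bond order of 0.43 for N2-N4 at the transition state, a bond order of 1.17 for C9-N5 and a bond order of 2.10 for N1-N4. N2-N4 has made 35% of its change in bond order.

B: What do the two atoms of the new bond carry?

A: At one end of the forming bond the charges run from N2 with a charge of -0.32 e at the reactant end of the path to N2 with a charge of -0.20 e at the transition state. At the other end they run from N4 with a charge of -0.13 e at the reactant end of the path to N4 with a charge of -0.08 e at the transition state.

B: Where along the path does that put the saddle point?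

A: The blind forecast that the transition state would be central does not hold: the saddle point is early.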